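What can the drawing settle, and what does it leave open? The diene `C/[CH:6]=[CH:7]/[CH:5]=[CH:4]/Cl` carries a chlorine on C4 and a methyl group on C6. In the fluoro member it meets the aldehyde `O=CCF`, and the reaction reads `C/[CH:6]=[CH:7]/[CH:5]=[CH:4]/Cl.FC[CH:9]=[O:1]>>C[C@H:6]1[CH:7]=[CH:5][C@@H:4](Cl)[C@@H:9](CF)[O:1]1`. The ethoxy member keeps the same diene and takes the aldehyde `CCOC[CH:9]=[O:1]` in its place. Two bonds form, C4-C9 and C6-O1, and a ring of six atoms closes. C9-O1, C4-C5 and C6-C7 drop to single bonds and C5-C7 rises to a double bond. The one change stands on the methylene carbon attached to C9: fluorine in one member, an ethoxy group in the other. It therefore sits next to an atom that gains a bond, and one atom away from the ring being made.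

What should that change do to the barrier? The forecaster reasoned that fluorine would pull electron density out of the carbonyl harder than the ethoxy oxygen. The forecaster concluded that the fluoro aldehyde should be the more electrophilic of the two. The forecaster also judged that the ethoxymethyl group would run into the methyl group and the chlorine at the diene ends. The forecaster expected the fluoro member to have the lower barrier, and it guessed a figure for the gap.

For the energies, unless something else is named, barriers are counted from the separated molecules and given in electronic energy, in the gas phase, at ωB97M-V/def2-TZVP//B3LYP-D3(BJ)/def2-SVP. The blind forecast that the fluoro member would have the lower barrier does not hold: the barrier in electronic energy above the separated molecules at ωB97M-V/def2-TZVP//B3LYP-D3(BJ)/def2-SVP in the gas phase for the ethoxy member, 20.4 kcal/mol, is lower than that for the fluoro member, 21.5 kcal/mol. As for the gap, the blind forecast of 1.5 kcal/mol for the gap by which the fluoro member would lie below the other, both barriers taken in electronic energy above the separated molecules at ωB97M-V/def2-TZVP//B3LYP-D3(BJ)/def2-SVP in the gas phase, came out 2.6 kcal/mol too large. What, then, is the difference between the two members? The barrier in electronic energy above the separated molecules at ωB97M-V/def2-TZVP//B3LYP-D3(BJ)/def2-SVP in the gas phase of the ethoxy member lies 1.1 kcal/mol below that of the fluoro member.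

Two barriers say nothing yet about the transition states themselves, and those have to be looked at member by member. Each is endo, its reacting atoms forming a ring of six atoms. For what comes next, by bond order is meant the Wiberg bond order in the IAO basis, by charge the IAO charge, at B3LYP-D3(BJ)/def2-SVP. The bonds to ask about are C4-C9, whose carbon C9 stands next to the changed group, and then C6-O1. How far have these two come in each member, and what charge sits on the atoms they join? The two members are about the same in the mean share of their change in bond order that the two forming bonds have made, the charge on C4, the charge on C6, the charge on C9 and the charge on O1, all at the transition state. How evenly do the two bonds change? The synchronicity at the transition state of the fluoro member, 0.87, is larger than that at the transition state of the ethoxy member, 0.80. Where on the path does the saddle point lie? The transition state is central in both members.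

Where does the step end? The reaction energy in electronic energy between the separate, relaxed molecules of the two sides at ωB97M-V/def2-TZVP//B3LYP-D3(BJ)/def2-SVP in the gas phase for the fluoro member, -30.9 kcal/mol, and that for the ethoxy member, -30.2 kcal/mol, are about the same. One question remains for a sceptic: how far does the difference in barrier hang on the level of theory? The barrier in electronic energy above the separated molecules at B3LYP-D3(BJ)/def2-SVP in the gas phase for the ethoxy member, 13.8 kcal/mol, is lower than that for the fluoro member, 15.9 kcal/mol.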